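Here is the problem we put on the board: `C[CH2:5][C@@H:3](O)[C:2](C)(C)[CH:4]=O>>C[C:2](C)=[CH:3]O.C[CH2:5][CH:4]=O`. How high is the barrier above the reactant, and what are the C5-C4, C2-C4 and C3-C5 distances at the transition state? The answer is wanted in the following convention. Bond orders (Wiberg, IAO basis) and IAO charges are ours, at B3LYP-D3(BJ)/def2-SVP on the geometries of the RGD1 data set. The saddle point and the energies are that set's own: electronic energies at B3LYP-D3/TZVP in the gas phase, each side as the set optimised it, each molecule on its own. The set assigned the saddle point to this reaction with a trained classifier, and it reports no path followed from it at a DFT level.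

We begin with the drawn structures. In the reactant `C[CH2:5][C@@H:3](O)[C:2](C)(C)[CH:4]=O`, C3 carries the hydroxyl group and the ethyl group whose methylene is C5, and C2 is the quaternary carbon that holds two methyl groups and the aldehyde carbon C4. The products are `C[C:2](C)=[CH:3]O` and `C[CH2:5][CH:4]=O`. Reading the labels across, C3-C5 breaks, C2-C4 breaks, and C5-C4 forms. C2-C3 rises to a double bond. The four reacting atoms C2, C3, C5 and C4 close a ring of four atoms at the transition state.

What do the three distances look like in that ring? The optimised saddle point has 1.94 Å for C5-C4 and 1.66 Å for C2-C4 and 2.38 Å for C3-C5 at the transition state. How do the two breaking bonds compare in bond order? We find that the bond order of C2-C4 at the transition state, 0.72, is larger than that of C3-C5, 0.23. How far has each changing bond come? On the shares: C5-C4 stands at 55% of its change in bond order at the transition state, C2-C4 stands at 25% of its change in bond order, and C3-C5 stands at 76% of its change in bond order. Where does the saddle point stand overall? In the calculation, the saddle point is central.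

How high is the climb? The calculation gives a barrier above the reactant that comes to 79.8 kcal/mol. Where do the two products stand? For them we have a reaction energy of 19.1 kcal/mol. For the way back there is a reverse barrier above the separate products that comes to 60.6 kcal/mol.

The answer: a barrier of 79.8 kcal/mol above the reactant at B3LYP-D3/TZVP; C5-C4 at 1.94 Å and C2-C4 at 1.66 Å and C3-C5 at 2.38 Å at the transition state.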